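`CS/[CH:5]=[CH:3]/[C:7](C)=[CH2:8].C[C:9]#[C:4]C#N`

Swap the methylthio group on C5 for a chloro group: what happens to the barrier of this ring closure, and what happens to each of the two new bonds at the transition state?

Start with the drawing, for the methylthio case: `CS/[CH:5]=[CH:3]/[C:7](C)=[CH2:8].C[C:9]#[C:4]C#N>>CS[C@@H:5]1[CH:3]=[C:7](C)[CH2:8][C:4](C#N)=[C:9]1C`. The diene there is `[CH2:8]=[C:7](C)/[CH:3]=[CH:5]/SC`. The chloro case uses the diene `[CH2:8]=[C:7](C)/[CH:3]=[CH:5]/Cl`, and the alkyne `C[C:9]#[C:4]C#N` stays unchanged in both. Reading the labels: the diene runs C8, C7, C3, C5, with C8 as its methylene end and a methyl group on C7. The alkyne carbons are C4, which bears the cyano group, and C9, which bears a methyl group. C8-C4 forms, C5-C9 forms, and a six-membered ring closes. C7-C3 rises to a double bond, while C8-C7 and C3-C5 each drop to a single bond and C4-C9 drops from a triple to a double bond.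

Note where the swap sits: directly on C5, an atom that gains a bond. C8, at the other end of the diene, carries hydrogens in both cases. Three things are open. Does the barrier move at all? Does C5-C9, the bond on the changed atom, respond? Does C8-C4, at the other end, respond as well?

Barriers now. Unless something else is named, barriers are counted from the separated molecules and given in electronic energy, in the gas phase, at ωB97M-V/def2-TZVP//B3LYP-D3(BJ)/def2-SVP. The calculation gives a barrier for the methylthio member of 22.2 kcal/mol in electronic energy above the separated molecules at ωB97M-V/def2-TZVP//B3LYP-D3(BJ)/def2-SVP in the gas phase. Beside it stands a barrier for the chloro member of 23.2 kcal/mol in electronic energy above the separated molecules at ωB97M-V/def2-TZVP//B3LYP-D3(BJ)/def2-SVP in the gas phase. Put directly, the barrier in electronic energy above the separated molecules at ωB97M-V/def2-TZVP//B3LYP-D3(BJ)/def2-SVP in the gas phase of the methylthio member lies 1.1 kcal/mol below that of the chloro member.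

On to the two transition states, one bond at a time. The bond to ask about here is C5-C9, on the changed atom. C5-C9 at the transition state of the chloro member, 2.32 Å, is shorter than that bond at the transition state of the methylthio member, 2.40 Å. Next comes the bond at the other end of the diene. C8-C4 at the transition state of the methylthio member, 2.19 Å, is shorter than that bond at the transition state of the chloro member, 2.27 Å.

Now each member on its own, with the two new bonds held against each other. In the methylthio case, C5-C9 at the transition state of the methylthio member, 2.40 Å, is longer than C8-C4, 2.19 Å. In the chloro case, C5-C9 at the transition state of the chloro member, 2.32 Å, is longer than C8-C4, 2.27 Å.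

Distances are one measure; what about progress along each bond? By bond order is meant the Wiberg bond order in the IAO basis, at B3LYP-D3(BJ)/def2-SVP. At the transition state of the chloro member, C8-C4 and C5-C9 are about equally far along. Setting the two cases side by side, the two members are about the same in the share of its change in bond order that C8-C4 has made and the share of its change in bond order that C5-C9 has made, all at the transition state. As for the position of the saddle point on the path, the transition state is early in both members.

Where does the step end? For the products, the reaction energy in electronic energy between the separate, relaxed molecules of the two sides at ωB97M-V/def2-TZVP//B3LYP-D3(BJ)/def2-SVP in the gas phase for the chloro member, -64.7 kcal/mol, and that for the methylthio member, -65.5 kcal/mol, are about the same.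

One more look at the barriers, from the geometry calculation: the barrier in electronic energy above the separated molecules at B3LYP-D3(BJ)/def2-SVP in the gas phase for the methylthio member, 16.2 kcal/mol, is lower than that for the chloro member, 17.4 kcal/mol.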